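Bonds to settle in `CC(C)[N+:1](=[CH2:2])[B-:3](F)(F)[CH2:6]/[CH:4]=[CH:5]/C>>CC(C)[N:1]([CH2:2][C@H:5](C)[CH:4]=[CH2:6])[B:3](F)F`: C5-C2 forms and C6-B3 breaks. The step drawn here, read from left to right, is a transfer of the allyl group from boron to the imine carbon within the adduct of an allylborane with an imine, over a ring of six, giving an aminoborane. The reactant carries two formal charges, plus on N1 and minus on B3. N1 holds an isopropyl group, a single bond to B3 and a double bond to C2, a methylene end. B3 holds two fluorines and the chain that starts at C6, a methylene carbon joined to C4. The double bond of that chain lies between C4 and C5 and is drawn trans; C5 bears one methyl group and one hydrogen. On the product side, C5-C4 drops to a single bond and C4-C6 rises to a double bond, which makes C6 a methylene end. N1-C2 drops to a single bond, and C2 now links N1 to C5. Neither N1 nor B3 has a formal charge in the product, and B3 has three neighbours: N1 and the two fluorines. C5 ends with four different substituents, namely methyl, hydrogen, C2 and the vinyl group of C4 and C6, and it is drawn as a stereocentre of one defined configuration. One level serves throughout, B3LYP-D3(BJ)/def2-SVP, and the energies are electronic; as its zero a barrier has the reactant at its lowest located minimum; the structures are the gas-phase ones throughout, and a solvent model is laid on them in single-point calculations. This step's barrier is 7.5 kcal/mol in the gas phase and 9.3 kcal/mol in a conductor-like polarizable continuum model of acetonitrile, and the shift is +1.8 kcal/mol. Among the steps counted for the class, 81 in all, the median of the shifts is +2.1 kcal/mol, and +0.9 kcal/mol to +3.2 kcal/mol is the span of eight in ten; this step, itself counted, lies within that span. When a further step of the class is taken up, add 2.1 kcal/mol to the value in the gas phase, and the result estimates that step's barrier in the conductor-like model of acetonitrile; the margin on that is 1.2 kcal/mol (so far does the span reach from its median); the margin takes up the spread of the shift: how near a continuum model comes to a real solvent is another matter; more than half of the median shift is margin here (1.2 kcal/mol of 2.1 kcal/mol): the direction carries to a further step, the size much less so. Taking this step as the case, 7.5 kcal/mol plus 2.1 kcal/mol is 9.6 kcal/mol, beside 9.3 kcal/mol computed in the conductor-like model of acetonitrile, a distance of 0.3 kcal/mol, inside the margin; the barrier in the gas phase, left as it is, lies 1.8 kcal/mol from the value computed in the conductor-like model of acetonitrile.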